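Student: Here is the step I am asking about: `COc1ccc(/[CH:3]=[CH:1]/[CH2:7][O:4][C:2](C(F)(F)F)=[NH:8])cc1>>COc1ccc([C@H:3]([CH:1]=[CH2:7])[NH:8][C:2](C(F)(F)F)=[O:4])cc1`. What happens to these atoms, and how close does a forecast from the structures alone come to the calculation?

Tutor: Looking at the structures, the forecaster reasoned that the para-methoxyphenyl group on C3 would stabilize positive charge at the carbon losing its oxygen. Keep that thought in mind while we read the drawing together.

The step drawn here, read from left to right, is a [3,3]-sigmatropic rearrangement of an allylic imidate to an amide (the Overman type).

Start on the left. The aryl ring carries C3, and C3 is double-bonded to C1. C1 is joined to the methylene carbon C7, and C7 holds O4. O4 is bonded to C2, which bears the trifluoromethyl group and a double bond to N8. On the right, N8 is bonded to C3, C1 and C7 share a double bond, and O4 is doubly bonded to C2. So N8-C3 forms and O4-C7 breaks. Meanwhile C1-C3 drops to a single bond and C7-C1 rises to a double bond. In the same way, N8-C2 drops to a single bond and C2-O4 rises to a double bond.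

Now back to the forecast. The forecaster reasoned that the aryl group would leave the oxygen-carbon bond advanced in breaking while the new nitrogen-carbon bond stayed long. The trifluoromethyl group on C2 should make N8 less nucleophilic, and it should raise the barrier. The forecaster argued that the change from imidate to amide would supply a strong drive, and that this drive would keep the barrier in check. The forecaster guessed a figure for the barrier from that balance. Both lengths were guessed as well: O4-C7 should be stretched, and N8-C3 should be the longer of the pair. The forecaster concluded that one bond far along, one bond still loose and the pi systems in mid-shift would make a central transition state overall.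

Now let us turn to the calculation, and first a word on conventions: energies are given in electronic energy at ωB97M-V/def2-TZVP//B3LYP-D3(BJ)/def2-SVP in the gas phase, unless something else is named, and a barrier is counted from the reactant at its lowest located minimum. For the step as a whole, the calculation arrives at a -13.9 kcal/mol reaction energy in electronic energy between the separate, relaxed molecules of the two sides at ωB97M-V/def2-TZVP//B3LYP-D3(BJ)/def2-SVP in the gas phase. The height of the climb is the next matter, and with the saddle point and the minima on both sides kept as optimised at B3LYP-D3(BJ)/def2-SVP, the barrier in electronic energy above the reactant at its lowest located minimum in the gas phase comes to 29.3 kcal/mol at B3LYP-D3(BJ)/def2-SVP, 32.6 kcal/mol at B3LYP/6-31G(d), 36.4 kcal/mol at M06-2X/6-311+G(d,p), 32.8 kcal/mol at PBE0-D3(BJ)/def2-TZVP and 35.0 kcal/mol at ωB97M-V/def2-TZVP. The blind forecast of 26.0 kcal/mol for the barrier in electronic energy above the reactant at its lowest located minimum at ωB97M-V/def2-TZVP//B3LYP-D3(BJ)/def2-SVP in the gas phase came out 9.0 kcal/mol too low.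

Now the geometry. In the calculation the reacting atoms form a ring of six atoms at the transition state, and that ring is a chair. Take N8-C3. The optimised structure has an N8-C3 distance of 2.31 Å at the transition state, against an N8-C3 distance of 1.46 Å at the product end of the path. The blind forecast of 2.40 Å for N8-C3 at the transition state came out 0.09 Å too long, which counts as a hit.

Now the bond that departs. The path opens with an O4-C7 distance of 1.44 Å at the reactant end of the path and arrives at an O4-C7 distance of 2.14 Å at the transition state. The forecast of 2.10 Å for O4-C7 came out 0.04 Å too short, which counts as a hit.

How far has each bond come? For that question, the charges are IAO charges and the bond orders are of Wiberg's kind, in the IAO basis, at B3LYP-D3(BJ)/def2-SVP. The two bonds of the main change carry a bond order of 0.24 for N8-C3 at the transition state and a bond order of 0.26 for O4-C7. Around C2 the values are a bond order of 1.44 for C2-O4 and a bond order of 1.53 for N8-C2. Around C1 the calculation has a bond order of 1.53 for C7-C1 and a bond order of 1.39 for C1-C3.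

The charges belong here too. On the oxygen, the path has O4 with a charge of -0.33 e at the reactant end of the path and O4 with a charge of -0.45 e at the transition state. On the aryl-bearing carbon, it has C3 with a charge of -0.12 e at the reactant end of the path and C3 with a charge of 0.00 e at the transition state.

Last comes the overall look of the crossing. The path has a single stage, and along the path O4-C7 changes before N8-C3. N8-C3 stands at 26% of its change in bond order at the transition state, and O4-C7 stands at 71% of its change in bond order. On average the two forming and breaking bonds stand at 48% of their change in bond order, and the calculation assigns a synchronicity of 0.53 at the transition state. The blind forecast that the transition state would be central holds: the transition state is central.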